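The bonds to make and break come straight off the drawing `C[C:1](C)=[N+:9](c1cccc(F)c1)[BH3-:3]>>C[CH:1](C)[N:9](c1cccc(F)c1)[BH2:3]`: H3-C1 forms and B3-H3 breaks, with hydrogen H3 passing from boron to carbon, and C1-N9 drops to a single bond in the same step. For a practical reader, the starting material is one molecule: borane held on the nitrogen of an imine of acetone. Its boron, B3, carries three hydrogens, H3 among them, along with a formal negative charge, and it is bound to N9. N9 carries the formal positive charge and has three neighbours: B3, C1 through the double bond, and an aromatic ring. That six-membered ring bears a fluorine at a meta position relative to N9. C1 is the former carbonyl carbon of the acetone part and bears two methyl groups, and it has no hydrogen in the starting material. The product is an aminoborane, a single neutral molecule. What is new in it is the H3-C1 bond on a saturated C1, while B3 now bears two hydrogens and both B3 and N9 are formally neutral.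

57 reactions that we have computed ourselves make up a card (the numbers of one class's reactions, counted together) of this reaction's class: each is, as drawn, a hydride shift from boron to carbon in the Lewis adduct of a borane and an imine; without exception they start from the adduct of borane, dimethylborane, or another borane with a hydrogen on boron, and the N-methylimine of cyclobutanone, an imine of formaldehyde, an imine of acetone, or an N-methyl ketimine with two identical carbon groups on the imine carbon, and have their barrier counted from that adduct, not from the free reactants. The level is ωB97M-V/def2-TZVP//B3LYP-D3(BJ)/def2-SVP in the gas phase, the energies are electronic, and a barrier counts from the minimum at the reactant end of the path. The card's barriers have a median of 25.1 kcal/mol; eight of ten lie between 20.9 kcal/mol and 28.8 kcal/mol. The card checks itself: one member is left out and estimated by the median of the rest, and so each in turn; the mean miss is 2.6 kcal/mol, and for 49% of the members the estimate comes within two kcal/mol. Estimated from the other members alone, this reaction's barrier is 25.0 kcal/mol. Computed, this reaction's barrier comes to 25.3 kcal/mol. Among the card's barriers this one lies inside the span that holds eight of ten. The estimate is 0.3 kcal/mol too low; this miss is smaller than the card's mean error, 2.6 kcal/mol. At the saddle point, in eight of ten of the card's reactions H3-C1 measures between 1.88 Å and 1.99 Å; the card's estimate is 1.92 Å, the calculated length 1.98 Å; in eight of ten of the card's reactions B3-H3 measures between 1.25 Å and 1.27 Å; the card's estimate is 1.26 Å, the calculated length 1.25 Å.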